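How far along its path does the saddle point of this step lie, and does it go with its class?

Begin with the ring of atoms in which the bonds change, and with the reaction that contains it: `CO[B:4](OC)[CH2:2][CH:1]=[CH2:7].CC[CH:6]=[O:9]>>CC[C@@H:6]([CH2:7][CH:1]=[CH2:2])[O:9][B:4](OC)OC`. The step drawn here, read from left to right, is an allylboration of an aldehyde. At the saddle point the reacting atoms form a ring of six atoms in a chair. Going round it, we pass C2, B4, O9, C6, C7 and C1, and from C1 we come back to C2. Every link of that round is a bond that changes in this step, and I will take them one at a time.

Start with the two molecules. One partner, `[CH2:7]=[CH:1][CH2:2][B:4](OC)OC`, is a boron compound: B4 holds two methoxy groups through their oxygens, and its third neighbour is the methylene carbon C2. C2 is bonded to C1, which bears one hydrogen, and C1 is doubly bonded to C7, a methylene end. The other partner, `CC[CH:6]=[O:9]`, is propanal: C6 is the aldehyde carbon, it bears one hydrogen and an ethyl group, and it is doubly bonded to the oxygen O9.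

Now the changes. Two bonds form: C7-C6 forms between the alkene end and the aldehyde carbon, and B4-O9 forms between the boron and the aldehyde oxygen. One bond breaks: C2-B4 breaks, which takes the boron off its carbon chain. The other three links stay in place with a new order. O9-C6 drops to a single bond. C7-C1 drops to a single bond. C1-C2 rises to a double bond.

What comes out is `[CH2:2]=[CH:1][CH2:7][C@H:6](CC)[O:9][B:4](OC)OC`. In this product C6 carries a hydrogen, the ethyl group, O9 and C7, and it is drawn as a stereocentre. C7 is now a methylene group between C6 and C1, and C2 is the methylene end of the new alkene. B4 holds three oxygens: O9 and those of the two methoxy groups.

A bond's progress is the share made of its change in Wiberg bond order from end to end of the path; the energies, electronic, in the gas phase, at B3LYP-D3(BJ)/def2-SVP, count from the complex of the two partners. This step's barrier is 8.3 kcal/mol and its reaction energy -37.8 kcal/mol. At the saddle point C7-C6 measures 2.31 Å (bond order 0.27), B4-O9 measures 1.59 Å (bond order 0.64) and C2-B4 measures 1.71 Å (bond order 0.71). There the three forming and breaking bonds have come 36% of their way on the mean; in its class, 67 steps computed alike, the median is 38% and eight of ten lie between 29% and 45%: this step lies inside that span. Up to a reaction energy of -36.4 kcal/mol, their median, these steps make up the more downhill half, with saddle points at a median of 34%; the other half at 43%: in this class the bonds have come less far at the saddle points of the more downhill steps; this step is of the more downhill half. Three classes computed alike, in the order of their median reaction energies, each with that median and with the median of how far the bonds have come at its saddle points: this step's class, 67 steps: -36.4 kcal/mol, 38%; a propargyl Claisen-type [3,3]-sigmatropic rearrangement to an allene, 120 steps: -24.9 kcal/mol, 38%; a loss of carbon monoxide from a furan-2,3-dione to an alpha-oxoketene, 158 steps: +18.8 kcal/mol, 69%.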